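`[N-:7]=[N+:6]=[O:3].CC(C)O[CH:5]=[C:1](C)C>>CC(C)O[C@H:5]1[O:3][N:6]=[N:7][C:1]1(C)C`

`[N-:7]=[N+:6]=[O:3].COC(OC)[CH:5]=[C:1](C)C>>COC(OC)[C@H:5]1[O:3][N:6]=[N:7][C:1]1(C)C`

Each of the two reactions drawn here, read from left to right, is a 1,3-dipolar cycloaddition of nitrous oxide to an alkene.

Same in both: nitrous oxide, `[N-:7]=[N+:6]=[O:3]`, a three-atom chain running N7, N6, O3, with the formal negative charge on N7 and the formal positive charge on N6. Also the same: the carbon-carbon double bond between C5 and C1, with two methyl groups on C1 and one hydrogen on C5. Each end of the chain meets one alkene carbon, and two bonds form in each reaction: O3-C5 and N7-C1. Nothing is drawn as breaking outright; O3-N6 drops to a single bond, and C5-C1 drops to a single bond.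

The one thing changed is the remaining substituent on C5. In the isopropoxy member it is an isopropoxy group, attached through its oxygen. In the dimethoxymethyl member it is a dimethoxymethyl group, attached through its central carbon, which carries two methoxy groups and one hydrogen. In both members the group sits directly on C5, an atom that takes a new bond, and none of its own atoms is among the labelled ones.

Each product is a five-membered ring of C5, O3, N6, N7 and C1, with a double bond between N6 and N7, two methyl groups on C1, and one hydrogen plus the member's group on C5.

The geometries come from B3LYP-D3(BJ)/def2-SVP for both levels; the kind of energy and the medium stay the same throughout: electronic energy, in the gas phase; no lower barrier is named where the two lie within 1.0 kcal/mol; the two barriers have the same kind of zero: the separated molecules.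

The isopropoxy member's barrier stands at 19.5 kcal/mol and the dimethoxymethyl member's at 23.2 kcal/mol at B3LYP-D3(BJ)/def2-SVP, a gap of 3.7 kcal/mol with the isopropoxy member as the lower.

At ωB97M-V/def2-TZVP the barrier is 25.6 kcal/mol for the isopropoxy member and 28.5 kcal/mol for the dimethoxymethyl member: the isopropoxy member has the lower barrier, by 2.9 kcal/mol.

From B3LYP-D3(BJ)/def2-SVP to ωB97M-V/def2-TZVP the isopropoxy member's barrier moves by +6.1 kcal/mol and the dimethoxymethyl member's by +5.3 kcal/mol; the dimethoxymethyl member's barrier less the isopropoxy member's makes a gap of +3.7 kcal/mol before the change and of +2.9 kcal/mol after, a move of 0.8 kcal/mol.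

Among 214 counted pairs that 201 reactions of the class form, 5.4 kcal/mol is the median size of a barrier's move and 0.4 kcal/mol that of a gap's; eight of ten gaps move by 0.9 kcal/mol or less; counted over the 120 pairs whose gap is called at B3LYP-D3(BJ)/def2-SVP: the same order at ωB97M-V/def2-TZVP in 100, the other order in none, too close to call in 20; this pair is among those counted.

Turning to a further pair of the class, the gap at ωB97M-V/def2-TZVP is estimated as the gap at B3LYP-D3(BJ)/def2-SVP, plus or minus 0.9 kcal/mol in eight cases of ten; against a gap's 0.4 kcal/mol, a barrier's own median move is 5.4 kcal/mol: twice as much or more; these numbers are on the change of level alone, not on how true either level is.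

With 0.8 kcal/mol, the move of this pair's gap lies within the allowance of 0.9 kcal/mol; the pair's order holds: the isopropoxy member has the lower barrier at B3LYP-D3(BJ)/def2-SVP and at ωB97M-V/def2-TZVP.

How often such an estimate holds was counted on some computed cases of the class; for further cases it may hold less often.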